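The forecaster could see the structures, the bonds that change, the level, the medium and what was asked. It could see no number from the calculation: no energy, no length, no bond order. The step as drawn is `FC(F)(F)[C:4](=[N+:1]=[N-:6])/[CH:8]=[N:7]/C1CC1>>FC(F)(F)[c:4]1[n:1][n:6][n:7](C2CC2)[cH:8]1`. As drawn, from left to right, this step is a ring closure of an alpha-diazoimine to a 1,2,3-triazole.

Read along the open chain, the terminal diazo nitrogen N6 is joined to N1, and N1 to C4, which carries the trifluoromethyl group. From C4 the chain goes on through C8 to the imine nitrogen N7, which carries the cyclopropyl group. The product is a five-membered ring. It holds C4, N1, N6, N7 and C8. N7-N6 is the one new bond in the drawing, and no bond breaks.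

The forecaster pictured the lone pair on N7 reaching for N6, the electrophilic end of the diazo unit. It reasoned that the trifluoromethyl group on C4 would make N6 a better acceptor and would also steady the open diazo form. The forecaster concluded that these two effects would largely cancel. It expected the ease of the closure itself to set the barrier, since a conjugated chain would need only a bond rotation and some bending of the diazo unit. The forecaster argued that a ring of single and double bonds in place of a high-energy diazo linkage should make the step strongly downhill. The forecaster inferred an early transition state from this, with the forming bond still long and the diazo group only starting to bend. A number for the barrier and a length for the new bond would come from this reasoning.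

Now the calculation, and the energy comes first. Unless something else is named, barriers are counted from the reactant at its lowest located minimum and given in free energy (harmonic, 1 atm), in the gas phase, at ωB97M-V/def2-TZVP//B3LYP-D3(BJ)/def2-SVP. How high is the barrier? One set of structures, the saddle point and the minima on both sides as optimised at B3LYP-D3(BJ)/def2-SVP, gives a barrier in free energy (harmonic, 1 atm) above the reactant at its lowest located minimum in the gas phase of 7.0 kcal/mol at B3LYP-D3(BJ)/def2-SVP, 8.3 kcal/mol at B3LYP-D3(BJ)/def2-TZVP, 10.4 kcal/mol at M06-2X/6-31G(d), 11.8 kcal/mol at M06-2X/def2-TZVP and 9.4 kcal/mol at ωB97M-V/def2-TZVP. The blind forecast of 13.0 kcal/mol for the barrier in free energy (harmonic, 1 atm) above the reactant at its lowest located minimum at ωB97M-V/def2-TZVP//B3LYP-D3(BJ)/def2-SVP in the gas phase was 3.6 kcal/mol too high. For the whole step, the balance is a reaction energy that comes to -22.0 kcal/mol between the reactant and the product, each at its lowest located minimum, in free energy (harmonic, 1 atm) at ωB97M-V/def2-TZVP//B3LYP-D3(BJ)/def2-SVP in the gas phase.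

The saddle point has a single imaginary frequency of 162i cm-1. The path runs in two stages through a single transition state, with no minimum between them. Now the new bond. In the finished ring the calculation has N7-N6 measuring 1.35 Å at the product end of the path, and the optimised saddle point has N7-N6 measuring 2.28 Å at the transition state. The forecast of 2.10 Å for N7-N6 was 0.18 Å too short.

How far have the bonds moved at that point? By bond order is meant the Wiberg bond order in the IAO basis, by charge the IAO charge, at B3LYP-D3(BJ)/def2-SVP. The saddle point shows N7-N6 with a bond order of 0.31 at the transition state and C8-C4 with a bond order of 1.15. The same structure has N7-C8 with a bond order of 1.74 and N1-N6 with a bond order of 2.23. N7-N6 stands at 21% of its change in bond order. The blind forecast that the transition state would be early holds: the saddle point is early.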